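In `C[C:5]#[N+:3][O-:8].N#CC[N:1]=[CH2:6]>>C[C:5]1=[N:3][O:8][CH2:6][N:1]1CC#N`, the bonds to be made are C5-N1 and O8-C6, and no bond drawn on the left is broken outright. As drawn, from left to right, this step is a 1,3-dipolar cycloaddition of a nitrile oxide to an imine. The nitrile oxide carries a methyl group on C5, and C5 is triply bonded to N3; N3 bears the formal positive charge and the terminal O8 the formal negative one. The imine has a methylene end, C6, doubly bonded to N1, and N1 carries a cyanomethyl group. On the product side, C5-N3 drops to a double bond and N1-C6 drops to a single bond. The formal charges are gone: the product is a neutral five-membered ring running C5, N3, O8, C6, N1. N1 now has three single bonds, to C5, C6 and the cyanomethyl carbon, and the methylene carbon C6 stands between two heteroatoms, O8 and N1. All energies are electronic energies in the gas phase; by reaction energy is meant the difference between the separate, relaxed molecules of the two sides; both levels are run on one set of geometries, from B3LYP-D3(BJ)/def2-SVP. At M06-2X/def2-TZVP this step's reaction energy is -43.6 kcal/mol; at ωB97M-V/def2-TZVP it is -45.9 kcal/mol: a shift of -2.3 kcal/mol. For this class (74 counted steps), the median shift is -2.8 kcal/mol and eight of ten fall between -3.5 kcal/mol and -1.8 kcal/mol; this step, one of those counted, lies inside that span. For a further step in this class, the reaction energy at ωB97M-V/def2-TZVP is estimated as the one at M06-2X/def2-TZVP less 2.8 kcal/mol, usually to within 1.0 kcal/mol (how far the span above reaches from its median); what the margin covers is the shift's spread among the counted steps, not the error of either level. This step by the rule: -43.6 kcal/mol less 2.8 kcal/mol comes to -46.4 kcal/mol, where ωB97M-V/def2-TZVP gives -45.9 kcal/mol; the difference, 0.5 kcal/mol, is inside the margin.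

How often such an estimate holds was counted on some computed cases of the class; for further cases it may hold less often.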